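We begin with the groups next to the metal, in this step between an iridium hydride and a thiophene aldehyde: `Cc1ccsc1-c1sc([CH:7]=[O:1])cc1C.[IrH+:6]1<-2<-3<-4<-5(<-[c-]6([c]5([c]2([c]3([c]46C)C)C)C)C)<-[NH2:4]CC[N:5]1S(C)(=O)=O>>Cc1ccsc1-c1sc([CH2:7][OH:1])cc1C.[Ir+:6]<-1<-2<-3<-45(<-[c]6([c-]4(C)[c]3([c]1(C)[c]62C)C)C)[N:5](CC[NH:4]5)S(=O)(C)=O`. In the starting complex Ir6 bears pentamethylcyclopentadienyl and a mesylated ethylenediamine. Ir6 also holds H6, N4 holds H4, and C7 sits on a thiophene ring that carries a second thiophene ring. Energies and geometries were taken from a neural network potential, OrbMol v2. The whole is neutral, as the charges drawn on the metal and on its ring cancel. The change drawn is a transfer of two hydrogens, one from iridium and one from nitrogen, to a carbonyl group. By the drawing, C7-H6 and O1-H4 form, and Ir6-H6 and N4-H4 break. This is a single step of the cycle, from a complex taken as formed. The two drawn molecules make up a single complex at the start and at the end.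

The forecaster was given the drawing, the kind of step, the method and a note on the starting form, and no number. The forecaster pictured one concerted, outer-sphere delivery, with the hydridic H6 passing from the iridium to C7 while the acidic H4 passed from N4 to O1, and took the hydride motion as the main part of the reaction coordinate. It reasoned that the proton ran ahead, with N4-H4 stretching only moderately while O1 drew H4 in, and that this hydrogen bond organised the saddle point and pre-activated the carbonyl. The electron-rich carbon ring on the metal made H6 a good hydride donor, it judged, while the mesyl group on N5 acidified H4 and let N5 support the emerging electron-poor metal with its lone pair. Against this it set the electron-rich thiophene conjugated to the aldehyde, which weakened C7 as an electrophile and lost that conjugation on reduction, along with the strength of the iridium-hydride bond, and both pushed the saddle point somewhat later and raised the barrier a little. The start, probably already held together by the hydrogen bond from N4-H4 to O1, offered no gain to subtract, and the forecaster settled on a modest barrier for a neutral system. It pictured the forming link between C7 and H6 as well advanced but still long at the saddle point, and Ir6-H6 as moderately stretched.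

Now we turn to what the calculation gives us. At the saddle point the hydride lies nearer to carbon than to the metal but still bridges both, and the proton is on the move. C7-H6 runs from 1.25 Å at the transition state to 1.10 Å in the second minimum. The guess for C7-H6 in the transition structure, 1.55 Å, was 0.30 Å too long. Ir6-H6 is 1.58 Å in the first minimum and 1.81 Å at the saddle. For Ir6-H6 at the saddle point the forecast was 1.74 Å, 0.07 Å too short. N4-H4 is 1.02 Å in the first minimum and 1.21 Å at the saddle point. In the second minimum O1-H4 reads 0.98 Å. The saddle-point length of O1-H4 is left out, as the method fixes it less well. The angle N4-H4-O1 measures 165° in the transition state. O1-C7 comes to 1.33 Å in the transition state, against 1.22 Å in the first minimum and 1.42 Å in the second minimum. What do the two nitrogens on the metal do? At the transition state Ir6-N4 comes to 2.09 Å; it is 2.14 Å in the first minimum and 1.99 Å in the second minimum, and in the first minimum Ir6-N5 is 2.14 Å, at the transition state 2.10 Å, in the second minimum 2.01 Å.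

Next we write the energies on the board. OrbMol v2 approximates ωB97M-V/def2-TZVPD; a small network trained at that level on similar steps corrected its electronic energies. The electronic energies hold no zero-point energy, while a hydrogen moves in this step. Counting starts at the starting minimum, in gas-phase electronic energy. The climb from there is an 18.6 kcal/mol barrier. One conformer and arrangement of the partners was followed, and a lower one may exist. The end lies at -0.7 kcal/mol against the start, which counts as level. The guess of 11.0 kcal/mol for the barrier turned out 7.6 kcal/mol too low.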